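Look at the left side of `C[n:2]1[n:8][n:3][c:5](-c2ccncc2)[n:6]1>>C[N-:2][N+:6]#[C:5]c1ccncc1.[N:8]#[N:3]` and you find two groups on the ring: a methyl group on N2 and a pyridine ring on C5, joined through the carbon para to the pyridine nitrogen. As drawn, from left to right, this step is a loss of dinitrogen from a 2,5-disubstituted tetrazole to a nitrile imine.

What kind of ring are you looking at? It has five members, four nitrogens and one carbon. Start at the nitrogen with the methyl group, N2, and walk round: you pass N8, then N3, then C5, then N6, and N6 is joined to N2. N2 therefore has N8 and N6 as ring neighbours, and C5 has N3 and N6. The three nitrogens N8, N3 and N6 carry no substituent.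

Which bonds are lost? There are two: C5-N3 breaks and N2-N8 breaks. Those two cuts open the ring at two places and free the adjacent pair N8 and N3. What becomes of that pair? It leaves as dinitrogen, `[N:8]#[N:3]`, with a triple bond between N8 and N3.

And what remains? You are left with the open chain `C[N-:2][N+:6]#[C:5]c1ccncc1`, in which C5, N6 and N2 stand in a row. C5-N6 is drawn there as a triple bond. C5 keeps its pyridine ring and N2 keeps its methyl group. N6 bears a formal positive charge and N2 a formal negative charge.

Gas phase, electronic energies, barriers from the minimum at the reactant end of the path; the geometries come from B3LYP-D3(BJ)/def2-SVP. The barrier of this step: 44.0 kcal/mol at B3LYP-D3(BJ)/def2-SVP; 52.2 kcal/mol at ωB97M-V/def2-TZVP; the move, +8.2 kcal/mol. Its class, 60 steps computed alike, has a median of +7.6 kcal/mol for that change, with eight of ten from +7.3 kcal/mol to +8.0 kcal/mol: this step lies over the upper end of that span. Add the class's median to a barrier at B3LYP-D3(BJ)/def2-SVP: in eight of ten or more of these steps the sum lay within 0.4 kcal/mol of the barrier at ωB97M-V/def2-TZVP; on a next step of the class allow for as much. On this step itself 44.0 kcal/mol with the median added gives 51.6 kcal/mol, 0.6 kcal/mol from the 52.2 kcal/mol at ωB97M-V/def2-TZVP: outside that allowance; without the median added the miss is 8.2 kcal/mol; this step is itself among the 60 steps counted.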